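Read as drawn, the ketene `CS[CH:5]=[C:4]=O` carries a methylthio group on its terminal carbon C5, whose sulfur is also bonded to a methyl group. C5 bears one hydrogen and is double-bonded to the central carbon C4, which holds the ketene oxygen. The aldehyde `[O:8]=[CH:2]c1cc(F)cc(F)c1` has its carbonyl carbon C2 attached directly to a benzene ring with fluorine atoms at both meta positions, and O8 is the carbonyl oxygen. C2 likewise bears one hydrogen, and neither fluorine sits on a reacting atom.

Two new bonds join these molecules: C5-C2 forms between the two carbons, and C4-O8 closes the ring. C5-C4 drops to a single bond, and C2-O8 drops to a single bond. The product is a four-membered lactone. Its ring runs through C5, C4, O8 and C2, with the methylthio group and the aryl ring on neighbouring ring atoms.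

Both paths start from the same two molecules and change the same bonds, and they go by the names of their products: the trans lactone `CS[C@H]1C(=O)O[C@@H]1c1cc(F)cc(F)c1` and the cis lactone `CS[C@H]1C(=O)O[C@H]1c1cc(F)cc(F)c1`. With labels, the trans lactone path is `CS[CH:5]=[C:4]=O.Fc1cc(F)cc([CH:2]=[O:8])c1>>CS[C@H:5]1[C:4](=O)[O:8][C@@H:2]1c1cc(F)cc(F)c1`, and the cis lactone path is `CS[CH:5]=[C:4]=O.Fc1cc(F)cc([CH:2]=[O:8])c1>>CS[C@H:5]1[C:4](=O)[O:8][C@H:2]1c1cc(F)cc(F)c1`. C5 and C2 become stereocentres in both, and the two products differ in the relation between the methylthio group and the aryl ring. The places to compare are the two transition states and the two products.

The forecaster pictured the methylthio group and the aryl ring being brought into close contact while the ring would still be open. The forecaster reasoned that the two groups would have to lean toward each other on the way to the cis lactone. It argued that the aryl ring could point away from sulfur on the way to the trans lactone. It judged that any contact between the aryl ring and the forming carbonyl would count for less than the cost of placing the aryl ring next to the sulfur-bearing group. The forecaster expected that the trans lactone path would have the lower barrier. It thought that the two groups would still be some distance apart at the transition state, and that this would limit the gap between the paths.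

Energies are given in electronic energy at ωB97M-V/def2-TZVP//B3LYP-D3(BJ)/def2-SVP in the gas phase, unless something else is named, and a barrier is counted from the separated molecules. On the order of the two paths, the blind forecast that the trans lactone path would have the lower barrier holds: the barrier in electronic energy above the separated molecules at ωB97M-V/def2-TZVP//B3LYP-D3(BJ)/def2-SVP in the gas phase on the trans lactone path, 20.8 kcal/mol, is lower than that on the cis lactone path, 23.0 kcal/mol. The blind forecast of 1.5 kcal/mol for the gap by which the trans lactone path would lie below the other, both barriers taken in electronic energy above the separated molecules at ωB97M-V/def2-TZVP//B3LYP-D3(BJ)/def2-SVP in the gas phase, came out 0.7 kcal/mol too small, which counts as a hit.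

Now the geometry of each saddle point. One saddle point shows 2.67 Å for C5-C2 and 1.71 Å for C4-O8 at the transition state of the trans lactone path, and the other shows 2.55 Å for C5-C2 and 1.74 Å for C4-O8 at the transition state of the cis lactone path.

The next question concerns the bonds themselves, and by bond order is meant the Wiberg bond order in the IAO basis, at B3LYP-D3(BJ)/def2-SVP. On that scale, the two forming bonds have made 31% of their change in bond order on average at the transition state of the trans lactone path, with a synchronicity of 0.48 at the transition state of the trans lactone path. For the other path, the two forming bonds have made 31% of their change in bond order on average at the transition state of the cis lactone path, with a synchronicity of 0.56 at the transition state of the cis lactone path. At the transition state of the trans lactone path, C4-O8 is further along than C5-C2, and C4-O8 is further along than C5-C2 at the transition state of the cis lactone path. The transition state is early in both paths.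

With both barriers in hand, the trans lactone path is favoured over the cis lactone path, of the paths computed, and the barrier in electronic energy above the separated molecules at ωB97M-V/def2-TZVP//B3LYP-D3(BJ)/def2-SVP in the gas phase of the trans lactone path lies 2.2 kcal/mol below that of the cis lactone path.

What sets the two transition states apart? The end points come first: the reaction energy in electronic energy between the separate, relaxed molecules of the two sides at ωB97M-V/def2-TZVP//B3LYP-D3(BJ)/def2-SVP in the gas phase on the cis lactone path, -29.8 kcal/mol, and that on the trans lactone path, -29.8 kcal/mol, are about the same. For comparison, the barrier in electronic energy above the separated molecules at B3LYP-D3(BJ)/def2-SVP in the gas phase on the cis lactone path, 15.0 kcal/mol, is higher than that on the trans lactone path, 12.6 kcal/mol. Turning to the saddle points, the mean share of their change in bond order that the two forming bonds have made at the transition state of the cis lactone path, 31%, and that at the transition state of the trans lactone path, 31%, are about the same. In the balance between the two forming bonds, the synchronicity at the transition state of the cis lactone path, 0.56, is larger than that at the transition state of the trans lactone path, 0.48. Bond by bond, C5-C2 at the transition state of the trans lactone path, 2.67 Å, is longer than that bond at the transition state of the cis lactone path, 2.55 Å.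

How does the C5-C2 distance at the transition state go with the barrier in this pair?

In this pair the lower barrier in electronic energy above the separated molecules at ωB97M-V/def2-TZVP//B3LYP-D3(BJ)/def2-SVP in the gas phase goes with the longer C5-C2 distance at the transition state.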